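The reactant side shows a three-membered ring of two carbons and one nitrogen, carrying a carbonyl group, an exocyclic methylene group and a methyl group on nitrogen, next to a molecule of dihydrogen: `C=C1N(C)[C:6]1=[O:1].[H][H]>>C=C1N(C)[CH:6]1[OH:1]`. As drawn, C6-Ha forms, O1-Hb forms and Hb-Ha breaks, and the carbonyl group ends as a ring carbon bearing hydrogen and a hydroxyl group. In the names used from here on, partner A is `[H][H]`, which bears Hb and Ha, and partner B is `C=C1[C:6](=[O:1])N1C`, which bears O1 and C6. In the calculation, at the reactant end of the path the two partners lie side by side in one complex.

The IAO charges on the named atoms, at B3LYP-D3(BJ)/def2-SVP, in e, each at the reactant end of the path, at the transition state and at the product end: Ha -0.03, -0.44, 0.10; Hb 0.02, 0.30, 0.34; O1 -0.41, -0.44, -0.50; C6 0.44, 0.44, 0.16.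

Ha is the hydrogen of dihydrogen that ends on the ring carbon of the carbonyl group, and of the three places it is at the transition state that Ha is most negative: by 0.41 e against the reactant end of the path, by 0.54 e against the product end. Hb is the other hydrogen of dihydrogen, the one that ends on the carbonyl oxygen as part of the hydroxyl group, and among the named atoms Hb has become more positive by 0.28 e on the way to the transition state, more than any other. For the ring compound with its carbonyl, methylene and methyl groups counted as one body, partner B as a whole bears a net charge of +0.14 e at the transition state: it has given up that much negative charge to the other partner.

The Wiberg bond orders (IAO basis, at B3LYP-D3(BJ)/def2-SVP) of the bonds that change, again at the reactant end of the path, the transition state and the product end: C6-Ha 0.00, 0.22, 0.92; O1-Hb 0.01, 0.51, 0.86; Hb-Ha 0.99, 0.28, 0.00; C6-O1 1.79, 1.30, 1.01.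

The four reacting atoms, the two hydrogens and the carbon and oxygen of the carbonyl group, make up a ring of four atoms at the transition state. Within that ring, of the bonds that form or break, Hb-Ha, which breaks, has come furthest at the transition state, 71% of its change in bond order, and C6-Ha, which forms, least, 24%.

Reactant end of the path, transition state, product end: in that order, the sum of the Wiberg orders of the changing bonds that end at one atom: Ha (C6-Ha and Hb-Ha): 0.99, 0.50, 0.92, the transition state's the lowest of the three; Hb (O1-Hb and Hb-Ha): 1.00, 0.79, 0.86, the transition state's neither the lowest nor the highest of the three by as much as 0.10.

Lowest at the transition state, by 0.10 or more against both ends, in 95, neither lowest nor highest by that much in 5, highest in 0: that is how the sum of the orders of an atom's changing bonds stands in every 100 named atoms, in the steps computed for this set as this one was, that have two or more such bonds and are more negative at the transition state than at either end of the path; Ha is among the 95 with the lowest sum at the transition state.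

For dihydrogen adding across the carbonyl group of this ring compound, the calculation gives a barrier of 72.2 kcal/mol in electronic energy above the separated molecules at ωB97M-V/def2-TZVP//B3LYP-D3(BJ)/def2-SVP in the gas phase.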